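The reaction as drawn is `CC(=O)[C:5]#[N+:2][N-:9]C.C[C:3]#[C:4]Br>>CC(=O)[c:5]1[n:2][n:9](C)[c:3](C)[c:4]1Br`. I start with what hangs on each reacting atom. In `C[N-:9][N+:2]#[C:5]C(C)=O`, C5 carries an acetyl group, and the carbonyl carbon of that group is bonded straight to C5. C5 is drawn with a triple bond to N2, which bears the formal plus charge. N2 is joined by a single bond to N9, which bears the formal minus charge and a methyl group. That gives a chain of three atoms with a carbon at one end and a nitrogen at the other, and each end holds one group. The other partner, `C[C:3]#[C:4]Br`, is a short alkyne: C3 carries a methyl group, C4 carries a bromine, and neither end has a hydrogen on it. The two ends of the alkyne differ, so two ring products can be drawn from these partners, and the one in this step has the bromine-bearing carbon joined to the acetyl-bearing carbon. That product is `CC(=O)[c:5]1[n:2][n:9](C)[c:3](C)[c:4]1Br`. Two bonds form: C5-C4 and N9-C3. C5, N2 and N9 from one partner and C3 and C4 from the other make up a five-membered ring with its two nitrogens side by side. Every group stays where it was: the acetyl on C5, the methyl on N9, the methyl on C3, the bromine on C4. Read around the ring, C4 with its bromine stands between the acetyl-bearing C5 and the methyl-bearing C3. Nothing leaves the molecule, and no hydrogen moves. C5-N2 and C4-C3 are drawn as triple bonds in the reactants and as ring bonds in the product, and N2-N9 is a ring bond there too. At the saddle point of this step the reacting atoms form a ring of five atoms.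

Each number in a solvent rests on single points at the gas-phase geometries, in electronic energy at B3LYP-D3(BJ)/def2-SVP, and is set against the gas phase; the barrier is counted from the complex of the two partners; up to 0.5 kcal/mol counts as about the same. The calculation gives this step a barrier of 17.5 kcal/mol in the gas phase. With the conductor-like model, acetonitrile lowers the barrier by 1.5 kcal/mol; toluene lowers it by 0.8 kcal/mol. With SMD, acetonitrile lowers the barrier by 1.6 kcal/mol; toluene lowers it by 0.8 kcal/mol. Which of the two continuum models is used, the conductor-like one or SMD, moves the barrier by no more than 0.5 kcal/mol for either solvent. By charge is meant the IAO charge. The labelled atoms are C5, N2 and N9 of `C[N-:9][N+:2]#[C:5]C(C)=O` and C3 and C4 of `C[C:3]#[C:4]Br`: C5-C4 and N9-C3 form between them, and N2-N9, C5-N2 and C4-C3 are the bonds among them that change in order. The labelled atoms bear 0.22 e less charge, whatever its sign, at the transition state than at the reactant end of the path. In every 100 steps computed alike whose labelled atoms bear over 0.10 e less charge, signs aside, at the transition state, acetonitrile in the conductor-like model lowers the barrier in 31, raises it in 33 and leaves it about the same in 36: this step belongs to the 31 with the lower barrier; in SMD acetonitrile lowers this step's barrier.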